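`CCC[NH2+:6][BH3-:1].COC[CH:9]=[O:2]>>CCC[NH:6][BH2:1].COC[CH2:9][OH:2]`

`CCC[NH2+:6][BH3-:1].C1CC1[CH:9]=[O:2]>>CCC[NH:6][BH2:1].C1CC1[CH2:9][OH:2]`

The pair shown is made of two reactions of a single class: each time, from left to right as drawn, a transfer of two hydrogens from an amine borane to a carbonyl group.

The methoxymethyl member and the cyclopropyl member share one amine borane, `CCC[NH2+:6][BH3-:1]`, in which N6 carries a propyl chain, H6 and B1, and B1 carries H1. Beside it on the left-hand side stands an aldehyde with C9 double-bonded to O2: `COC[CH:9]=[O:2]` in the methoxymethyl member, `C1CC1[CH:9]=[O:2]` in the cyclopropyl member. The right-hand side holds the aminoborane `CCC[NH:6][BH2:1]` in both members, with a primary alcohol beside it: `COC[CH2:9][OH:2]` in the methoxymethyl member, `C1CC1[CH2:9][OH:2]` in the cyclopropyl member. In both members, H6-O2 and H1-C9 form, while H6-N6 and B1-H1 break. C9-O2 drops to a single bond. The formal charges on N6 and B1 are gone on the right-hand side. The one group that is changed stands on C9: a methoxymethyl group in the methoxymethyl member, a cyclopropyl group in the cyclopropyl member. On each side, this group is bonded directly to C9, an atom whose bonds change. In the methoxymethyl group, one methylene carbon stands between the ether oxygen and C9. The cyclopropyl group is a three-membered carbon ring. One of its ring carbons is the atom bonded to C9.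

A reaction energy is, for both members, the difference between the separate, relaxed molecules of the two sides, left-hand side subtracted from right-hand side; a difference of 1.0 kcal/mol or less is too close to call; above that, the lower reaction energy is the more negative or less positive one; what is compared throughout is the reaction energy at B3LYP-D3(BJ)/def2-SVP in the gas phase; the structures of reactants and products were optimised once, at B3LYP-D3(BJ)/def2-SVP, and their harmonic frequencies come from that level too; in the free energies the temperature is 298.15 K and each molecule is an ideal gas at 1 atm. For the reaction energy in electronic energy the calculation returns -24.9 kcal/mol for the methoxymethyl member and -17.4 kcal/mol for the cyclopropyl member; the methoxymethyl member's reaction energy is the lower of the two, by 7.5 kcal/mol. The reaction energies in free energy are -22.7 kcal/mol (the methoxymethyl member) and -15.7 kcal/mol (the cyclopropyl member); the difference comes to 7.0 kcal/mol, and the lower value belongs to the methoxymethyl member. The cyclopropyl member's reaction energy less the methoxymethyl member's equals the energy of an exchange on paper, in which the cyclopropyl member's reaction runs forwards and the methoxymethyl member's backwards. On going from electronic energy to free energy the reaction energy of the methoxymethyl member shifts by +2.2 kcal/mol, the one of the cyclopropyl member by +1.7 kcal/mol; the difference reads +7.5 kcal/mol in electronic energy and +7.0 kcal/mol in free energy and so changes by 0.5 kcal/mol. The count for this class covers 275 pairs built from 255 reactions: 0.4 kcal/mol is the median size of a difference's change, 2.0 kcal/mol that of a reaction energy's shift; in eight pairs out of ten the change is 0.8 kcal/mol or less; for the 200 pairs that can be ranked in electronic energy, the ranking in free energy is the same in 186, reversed in none and too close to call in 14; this pair is one of the pairs counted for the class. Given a further pair from this class, carry the difference in electronic energy over unchanged; eight times out of ten the difference in free energy lies within 0.8 kcal/mol of that; the ranking is kept in 186 of 200 ranked pairs; for a single reaction energy the median shift is 2.0 kcal/mol: at least twice a difference's 0.4 kcal/mol; whether the harmonic treatment is right in itself, these counts do not say. This pair: a change of 0.5 kcal/mol in the difference, within the 0.8 kcal/mol that covers eight pairs in ten; in electronic energy as in free energy, the lower reaction energy belongs to the methoxymethyl member.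

How often such an estimate holds was counted on some computed cases of the class; for further cases it may hold less often.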